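Two bonds have to be made in `Cl[C:7]#[N+:8][O-:9].O=S(=O)(c1ccc(Cl)cc1)[C:6]#[N:4]>>O=S(=O)(c1ccc(Cl)cc1)[c:6]1[o:9][n:8][c:7](Cl)[n:4]1`, C7-N4 and O9-C6, and as drawn none has to break outright. C7-N8 and N4-C6 are triple bonds on the left and ring bonds on the right, where N8-O9 stands in the same ring of five atoms. As drawn, from left to right, this step is a 1,3-dipolar cycloaddition of a nitrile oxide to a cyano group. Partner A is `[O-:9][N+:8]#[C:7]Cl`, which bears C7, N8 and O9, and partner B is `[N:4]#[C:6]S(=O)(=O)c1ccc(Cl)cc1`, which bears N4 and C6. C7 carries a chlorine atom, and C6 carries the sulfonyl group with its chlorinated benzene ring.

Does the path pass through an intermediate, or do both new bonds grow in a single stage? The path runs in one stage. And how far apart do the reacting atoms stand at the saddle point? The optimised structure has lengths of 2.12 Å for C7-N4 and 2.20 Å for O9-C6 at the transition state. For scale, the step ends with a C7-N4 distance of 1.37 Å at the product end of the path and an O9-C6 distance of 1.33 Å.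

How much bond exists at those distances? The bond orders are of Wiberg's kind, in the IAO basis and the charges are IAO charges, at B3LYP-D3(BJ)/def2-SVP. For the two new bonds, the calculation finds a bond order of 0.26 for C7-N4 at the transition state and a bond order of 0.22 for O9-C6. How far is that along the whole change? The two forming bonds have made 20% of their change in bond order on average. Has one new bond come further than the other? At the transition state, C7-N4 and O9-C6 are about equally far along, and the structure has a synchronicity of 0.92 at the transition state. And the triple bonds of the partners? The saddle point has a bond order of 2.09 for C7-N8 at the transition state and a bond order of 2.63 for N4-C6. Where between reactant and product does that place the saddle point? This is an early transition state.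

What does reaching it cost? What follows is free energy (low modes after Grimme, 1 M) at ωB97M-V/def2-TZVP on geometries from B3LYP-D3(BJ)/def2-SVP in the gas phase, with each barrier counted from the complex of the two partners, wherever nothing else is named. Reaching the saddle point takes a 15.6 kcal/mol barrier at ωB97M-V/def2-TZVP//B3LYP-D3(BJ)/def2-SVP in the gas phase, in free energy (low modes after Grimme, 1 M), above the complex of the two partners. Which partner pays for the bending into shape? The electronic distortion energy of partner A at B3LYP-D3(BJ)/def2-SVP in the gas phase, 16.2 kcal/mol, is larger than that of partner B, 2.9 kcal/mol, against an electronic interaction energy of -15.7 kcal/mol between the two distorted partners at the transition state at B3LYP-D3(BJ)/def2-SVP in the gas phase. Where does the step end? It closes with a reaction energy of -58.3 kcal/mol at ωB97M-V/def2-TZVP//B3LYP-D3(BJ)/def2-SVP in the gas phase, in free energy (low modes after Grimme, 1 M), between the minima at the two ends of the path.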